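One nitrogen of the reactant bears an amino group and an ethyl group, and another bears a single hydrogen: `[H]/[N:5]=[CH:1]/[N:3](N)[CH2:9]C>>C[CH2:9][NH:5]/[CH:1]=[N:3]/N`.

What changes in this step is this: a carbon-nitrogen bond forms, a carbon-nitrogen bond breaks, a carbon-nitrogen single bond becomes a double bond and a carbon-nitrogen double bond becomes a single bond; the class of this step holds steps that start from one molecule, taken from a public data set and computed anew, that share one pattern of such changes with it.

Membership goes by the changing bonds and by which of them share an atom, not by what else the molecule bears; the largest member has 9 non-hydrogen atoms.

What is the reactant? The molecule `[H]/[N:5]=[CH:1]/[N:3](N)[CH2:9]C` holds three nitrogens and no ring. N3 has three single bonds: to C1, to the amino group and to C9. C9 is the methylene carbon of the ethyl group, with two hydrogens and a methyl group beside N3. C1 bears one hydrogen and stands between N3 and N5, with a double bond to N5. N5 bears one hydrogen and no carbon group apart from C1.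

Which bonds change? The ethyl group changes its nitrogen: C9-N5 forms and C9-N3 breaks. N3-C1 rises to a double bond, and C1-N5 drops to a single bond.

What do the reacting atoms make at the saddle point? C1, N3, C9 and N5 form a ring of four atoms there.

What is new in the product? In `C[CH2:9][NH:5]/[CH:1]=[N:3]/N`, N5 bears the ethyl group beside its hydrogen, and N3, now double-bonded to C1, bears the amino group as its one other neighbour.

Both barriers count from the minimum at the reactant end of the path, at B3LYP-D3(BJ)/def2-SVP in the gas phase, with geometries and harmonic frequencies of that level; in this class one molecule passes through the saddle point.

No vibration is ever at rest; what all of them keep at absolute zero is the zero-point energy, and its change enters the barrier.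

For this step the calculation gives 72.0 kcal/mol in electronic energy and 69.0 kcal/mol with zero-point energy: its correction is -3.0 kcal/mol.

The class is counted over 76 steps: their median correction is -2.2 kcal/mol, and four in five of them fall between -3.1 kcal/mol and -1.5 kcal/mol; the step told here lies inside that range.

To estimate a further step of this class, take 2.2 kcal/mol off its electronic barrier and expect to be within 0.9 kcal/mol, as for at least four in five counted steps.

Applied here the rule yields 69.8 kcal/mol, the calculation 69.0 kcal/mol; that leaves 0.8 kcal/mol, which is inside the margin.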